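A methyl group sits on each end of the carbon-nitrogen double bond of `C/[N:5]=[C:3](/C)[C:4](O)(O)[OH:6]`, on C3 and on N5, and C3 is joined to C4, which bears three hydroxyl groups, one of them with the oxygen O6; the step as drawn leads to `C[N:5]1[C@@:3](C)([OH:6])[C:4]1(O)O`. A class here gathers steps in which the same bonds change; in this step a carbon-nitrogen bond forms, a carbon-oxygen bond forms, a carbon-oxygen bond breaks and a carbon-nitrogen double bond becomes a single bond; its fellow members are steps that start from one molecule, from a public data set, recomputed here. The class takes in which changing bonds share an atom and leaves out all else in a structure; in size the members go up to 9 non-hydrogen atoms. The reactant is an open chain with no formal charge on any atom. C4 carries no hydrogen, and C3 carries none either. N5 lies two bonds from C4, and O6 lies two bonds from C3. Between these atoms two bonds form, C4-N5 and C3-O6, and one breaks, C4-O6, and C3-N5 drops to a single bond. At the saddle point C3, N5, C4 and O6 form a ring of four atoms. New in the product is a three-membered ring of N5, C3 and C4: N5 bears its methyl group and the two ring bonds, C3 bears a methyl group and the hydroxyl group of O6 and is a stereocentre, and C4 bears the two remaining hydroxyl groups. One level throughout, B3LYP-D3(BJ)/def2-SVP, gas phase, geometries and harmonic frequencies included; in this class one molecule passes through the saddle point; each barrier is taken from the minimum at the reactant end of the path. Zero-point energy is what a molecule's vibrations keep at absolute zero; a barrier takes in its change from starting point to saddle point. In electronic energy the barrier is 64.2 kcal/mol, with zero-point energy 62.6 kcal/mol: this step's correction comes to -1.6 kcal/mol. Over 64 counted steps of the class: a median correction of -2.2 kcal/mol, -3.2 kcal/mol to -1.3 kcal/mol for four in five; this step's correction lies inside that range. With 2.2 kcal/mol taken off, the electronic barrier met the barrier with zero-point energy within 1.0 kcal/mol in at least four of five counted steps; the same serves for a further step of the class. Applied here the rule yields 62.0 kcal/mol, the calculation 62.6 kcal/mol; that leaves 0.6 kcal/mol, which is inside the margin.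

How often such an estimate holds was counted on some computed cases of the class; for further cases it may hold less often.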